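`CC(C)[C:7]1=[CH:5][C:8](=[O:10])[C:2](=[O:9])[O:6]1`

I start with what is drawn. I see an isopropyl group on C7. C5, next to it, bears one hydrogen and a double bond to C7. C8 carries the carbonyl oxygen O10. C2 carries the carbonyl oxygen O9. O6 links C2 back to C7. The ring has five atoms. C2 and C8 are neighbours, so two carbonyl carbons sit side by side.

The step as drawn is this: `CC(C)[C:7]1=[CH:5][C:8](=[O:10])[C:2](=[O:9])[O:6]1>>CC(C)[C:7]([CH:5]=[C:8]=[O:10])=[O:6].[C-:2]#[O+:9]`.

The step drawn here, read from left to right, is a loss of carbon monoxide from a furan-2,3-dione to an alpha-oxoketene.

I take stock of the bonds. Two bonds break, O6-C2 and C2-C8. So C2 and O9 leave as carbon monoxide, and C2-O9 rises to a triple bond. O6-C7 rises to a double bond. C8-C5 rises to a double bond. C5-C7 drops to a single bond. C8 stays bound to O10 and becomes the ketene carbon.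

Now the forecaster's reasoning, which I keep apart from the calculation. The forecaster reasoned that C2-C8 would be the weak link because it joins two carbonyl carbons. The forecaster argued that O6-C2 should be reinforced by lone-pair donation from O6 into the C2 carbonyl. The forecaster expected C2-C8 to change before O6-C2. The forecaster pictured a single passage with no hidden intermediate. The forecaster expected the transition state to be central. The forecaster guessed a value for the barrier as well.

Time to walk the path. Energies are given in electronic energy at B3LYP-D3(BJ)/def2-SVP in the gas phase, unless something else is named, and a barrier is counted from the minimum at the reactant end of the path. By bond order is meant the Wiberg bond order in the IAO basis, by charge the IAO charge.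

I watch O6-C2 and C2-C8 on the climb. At 26% of the stretch of the path in which the bonds change the electronic energy at B3LYP-D3(BJ)/def2-SVP in the gas phase is 22.5 kcal/mol above the minimum at the reactant end of the path, with O6-C2 at 1.82 Å (bond order 0.50), C2-C8 at 1.79 Å (0.67).

Do the two bonds change together, or one after the other? O6-C2 reaches half of its change at 27% of the stretch of the path in which the bonds change, and C2-C8 reaches half of its change at 43% of that stretch. As to the sequence, the blind forecast that C2-C8 would change before O6-C2 along the path does not hold: along the path C2-C8 lags behind O6-C2. The forecast that the path would run in one stage holds: along the path the bonds change in one stage.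

Where does the transition state lie? The transition state lies at 48% of the stretch of the path in which the bonds change. At the transition state, O6-C2 is further along than C2-C8. On its place along the path, the blind forecast that the transition state would be central does not hold: judged by how far the bond changes have come, the transition state is late.

How high is that saddle? The calculation gives a 28.4 kcal/mol barrier in electronic energy above the minimum at the reactant end of the path at B3LYP-D3(BJ)/def2-SVP in the gas phase. Beside it stands a 28.9 kcal/mol barrier in electronic energy above the minimum at the reactant end of the path at ωB97M-V/def2-TZVP//B3LYP-D3(BJ)/def2-SVP in the gas phase. The blind forecast of 32.0 kcal/mol for the barrier in electronic energy above the minimum at the reactant end of the path at B3LYP-D3(BJ)/def2-SVP in the gas phase came out 3.6 kcal/mol too high.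

I check O6-C2 and C2-C8 again, on the far side of the saddle. At 100% of the stretch of the path in which the bonds change the electronic energy at B3LYP-D3(BJ)/def2-SVP in the gas phase is 22.8 kcal/mol above the minimum at the reactant end of the path, with O6-C2 at 2.49 Å (bond order 0.07), C2-C8 at 2.73 Å (0.04).

The point at 100% of that stretch is not the path's end: its energy stands 3.6 kcal/mol above the minimum at the product end of the path.

The step carries a reaction energy of 19.2 kcal/mol in electronic energy between the minima at the two ends of the path at B3LYP-D3(BJ)/def2-SVP in the gas phase.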